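`[Pd+:6](<-[OH:4][B-:5]1(OCCO1)[c:1]1ccc(F)cc1)([c:2]1c(c(cccc1)NC(C(=O)OCC)=O)=O)<-[P:3](C1CCCCC1)(C1CCCCC1)C1CCCCC1`

The para-fluorophenyl group sits on B5 through C1, and a seven-membered carbon ring sits on Pd6 through C2. The step to be assessed is this one: `[Pd+:6](<-[OH:4][B-:5]1(OCCO1)[c:1]1ccc(F)cc1)([c:2]1c(c(cccc1)NC(C(=O)OCC)=O)=O)<-[P:3](C1CCCCC1)(C1CCCCC1)C1CCCCC1>>[Pd:6](<-[OH:4][B:5]1OCCO1)([c:2]1c(c(cccc1)NC(C(OCC)=O)=O)=O)(<-[P:3](C1CCCCC1)(C1CCCCC1)C1CCCCC1)[c:1]1ccc(cc1)F`. The seven-membered ring carries a ketone oxygen on the carbon next to C2, and the following carbon carries a nitrogen acylated by an oxalyl unit that ends in an ethyl ester. Besides C1, B5 holds O4 of the hydroxyl group and the two oxygens of a five-membered ring closed by an ethylene bridge, and O4 gives both of its electrons to Pd6. The drawing puts a positive charge on Pd6 and a negative charge on B5. Pd6 carries tricyclohexylphosphine through P3. The drawing leaves it out, but C1 bridges B5 and Pd6 from the start. The step is an aryl transfer from boron to palladium (a transmetalation). The bond Pd6-C1 is completed, and C1-B5 is lost. In the end form, B5 holds only O4 and the two ring oxygens, the five-membered ring stays whole, Pd6 holds C1, C2, O4 and P3, and both centres are neutral. The origin of structures and energies is a neural network potential, OrbMol v2.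

The forecaster read the start as a cationic square-planar palladium with the ring of Pd6, O4, B5 and C1 already preorganised, and judged that most of the approach had been paid for. It reasoned that the electron-rich boronate carbon was attracted to the cationic metal, and that the electron-poor ring on Pd6 kept the metal electrophilic. The para fluorine, it thought, barely changed the nucleophilicity of the migrating group. Against the transfer it set the strain of the four-membered ring and the need for C1 to end opposite the bulky, strongly donating phosphine. With nothing around the molecule to stabilise the ionic start, it settled on a modest barrier. It pictured C1 bridging at the saddle point, its ring tilted roughly perpendicular to the coordination plane, with the palladium-carbon contraction largely finished and the late motion mostly boron departure.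

The potential aims to copy ωB97M-V in def2-TZVPD. Around Pd6, C1 faces P3 and O4 faces C2 in the transition structure. Pd6-C1 runs from 2.38 Å through 2.15 Å at the transition state to 2.03 Å. On the forming bond at the transition state the forecaster gave 2.20 Å, which is 0.05 Å too long. At the start C1-B5 is 1.64 Å, at the saddle point 2.00 Å. The guess for the breaking bond at the saddle point, 1.95 Å, ended up 0.05 Å too short. The angle Pd6-C1-B5 is 85° at the start and 75° at the saddle. The sum of the three oxygen-boron-oxygen angles at B5 goes from 324° at the start to 341° in the transition state and to 360° at the end. Pd6-C2 keeps the value 1.99 Å from start to end. At the transition state Pd6-P3 reads 2.33 Å; it is 2.27 Å at the start and 2.40 Å at the end. At the saddle point the angle P3-Pd6-C1 is 171°, at the end 171°. The scale is gas-phase electronic energy, from the starting form. The calculation shows a climb of 13.2 kcal/mol to the saddle point. The barrier rests on a single starting conformer. On the barrier the forecaster said 10.0 kcal/mol, which is 3.2 kcal/mol too low. The end lies at -0.4 kcal/mol against the start, which counts as level. This is a single step of the cycle, from a complex taken as formed.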